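`C[CH:7]=[N+:6]=[N-:1].C1C[CH:9]=[C:5](C2OCCO2)C1`

Your job today is two new bonds, C7-C9 and N1-C5, and here they stand in the drawing: `C[CH:7]=[N+:6]=[N-:1].C1C[CH:9]=[C:5](C2OCCO2)C1>>C[C@H:7]1[N:6]=[N:1][C@:5]2(C3OCCO3)CCC[C@H:9]12`. As drawn, from left to right, this step is a 1,3-dipolar cycloaddition of a diazo compound to an alkene. Count the atoms on both sides and you find that nothing leaves: every atom of the two starting molecules ends up in the single product.

Start on the left. In the diazo compound, C7 carries a methyl group and one hydrogen, and it is doubly bonded to N6. N6 bears the formal plus charge, and the terminal N1 bears the formal minus charge. In the alkene, C9 and C5 are the two ends of a carbon-carbon double bond inside a ring of five carbons. C9 carries one hydrogen, while C5 carries another ring, with two oxygens in it, through a single bond. Now see which ends meet: C7 and N1 are the two outer atoms of the diazo unit, so C7 goes to C9 and N1 goes to C5.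

Now look at the right-hand side. In the drawn product, C7-N6 drops to a single bond, and so does C9-C5. Between N6 and N1 you see a double bond on both sides of the drawing. The new ring runs through C7, N6, N1, C5 and C9, which makes five atoms, and it shares C5 and C9 with the old carbon ring.

Two conventions come next. The setting, unless another is named: electronic energy, B3LYP-D3(BJ)/def2-SVP, the gas phase, with a barrier measured from the complex of the two partners. The bond orders are of Wiberg's kind, in the IAO basis. Along the path the bonds change in one stage.

Now walk the path with me, starting from the reactant end. Keep your eyes on C7 and C9, and on N1 and C5, and read the distances between them. 24% into the stretch of the path in which the bonds change, the electronic energy at B3LYP-D3(BJ)/def2-SVP in the gas phase stands at 13.1 kcal/mol above the complex of the two partners; C7-C9 is 2.37 Å long (bond order 0.20), N1-C5 is 2.44 Å long (0.15).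

Where does the transition state lie? The transition state lies at 33% of the stretch of the path in which the bonds change. How high does it stand? The climb comes out as a barrier of 14.2 kcal/mol in electronic energy above the complex of the two partners at B3LYP-D3(BJ)/def2-SVP in the gas phase. Beside that number you can set a barrier of 16.1 kcal/mol in electronic energy above the complex of the two partners at ωB97M-V/def2-TZVP//B3LYP-D3(BJ)/def2-SVP in the gas phase. How far have the two forming bonds come at that point? The two forming bonds have made 29% of their change in bond order at the transition state, on average: by that measure (under 40% early, over 60% late) it is early; where it lies on the way, in per cent of the stretch, is another measure.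

Now look once more at C7-C9 and N1-C5, the two bonds that close the new ring. 52% into the stretch of the path in which the bonds change, the electronic energy at B3LYP-D3(BJ)/def2-SVP in the gas phase stands at 8.9 kcal/mol above the complex of the two partners; C7-C9 is 2.02 Å long (bond order 0.62), N1-C5 is 2.17 Å long (0.47). The point at 52% of that stretch is not the path's end: its energy stands 43.2 kcal/mol above the minimum at the product end of the path. For the whole step, the calculation gives a reaction energy of -34.3 kcal/mol in electronic energy between the minima at the two ends of the path at B3LYP-D3(BJ)/def2-SVP in the gas phase. With the geometries unchanged, a better level, ωB97M-V/def2-TZVP, gives this step a reaction energy of -42.0 kcal/mol.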